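`COC[C:1]1=[CH:6][CH:7]=[CH:8][C@H:4]1[SiH3:3]`

Look at the ring as drawn, and you count five carbons. C4 is the one saturated ring carbon, and it carries the silyl group and one hydrogen. Its two ring neighbours are C1, which bears the methoxymethyl group, and C8, which bears a hydrogen. Here is the step: `COC[C:1]1=[CH:6][CH:7]=[CH:8][C@H:4]1[SiH3:3]>>COC[C:1]1=[CH:4][C@H:8]([SiH3:3])[CH:7]=[CH:6]1`. As drawn, from left to right, this step is a [1,5]-sigmatropic shift of a silyl group around a cyclopentadiene ring.

What must change? Si3-C4 breaks and Si3-C8 forms. C4-C1 rises to a double bond, C7-C6 rises to a double bond, C8-C7 drops to a single bond and C6-C1 drops to a single bond. The methoxymethyl group stays on C1.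

The saddle point of this shift and the minima on both sides were optimised at B3LYP-D3(BJ)/def2-SVP in the gas phase, and every other level here is a single point on those geometries. From here on, the level is B3LYP-D3(BJ)/def2-SVP in the gas phase and the energies are given in electronic energy, unless something else is named; a barrier is counted from the reactant at its lowest located minimum. You now have three questions to put. How high is the barrier? How far does that number differ from level to level? And how do the two sides of the step compare in energy?

Take the shifts before the barriers themselves. Start with the same basis set: set against B3LYP-D3(BJ)/def2-SVP, B3LYP/def2-SVP//B3LYP-D3(BJ)/def2-SVP moves the barrier, counted from the reactant at its lowest located minimum, by 0.1 kcal/mol, which counts as about the same, both in electronic energy in the gas phase. Now a different functional on a different basis set: set against B3LYP-D3(BJ)/def2-SVP, M06-2X/6-31G(d)//B3LYP-D3(BJ)/def2-SVP lowers the barrier, counted from the reactant at its lowest located minimum, by 2.4 kcal/mol, both in electronic energy in the gas phase. Two levels remain, and they share one basis set. Set against B3LYP-D3(BJ)/def2-SVP, PBE0-D3(BJ)/def2-TZVP//B3LYP-D3(BJ)/def2-SVP lowers the barrier, counted from the reactant at its lowest located minimum, by 4.0 kcal/mol, both in electronic energy in the gas phase. The last of the two brings us to this: set against B3LYP-D3(BJ)/def2-SVP, ωB97X-D/def2-TZVP//B3LYP-D3(BJ)/def2-SVP lowers the barrier, counted from the reactant at its lowest located minimum, by 1.5 kcal/mol, both in electronic energy in the gas phase.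

And the barriers themselves? Keeping the structures of the saddle point and of the minima on both sides as B3LYP-D3(BJ)/def2-SVP gave them, the barrier in electronic energy above the reactant at its lowest located minimum in the gas phase is 15.7 kcal/mol at B3LYP-D3(BJ)/def2-SVP, 15.6 kcal/mol at B3LYP/def2-SVP, 13.3 kcal/mol at M06-2X/6-31G(d), 11.8 kcal/mol at PBE0-D3(BJ)/def2-TZVP and 14.2 kcal/mol at ωB97X-D/def2-TZVP.

Now put the silyl group on C8 beside the silyl group on C4: what separates the two sides? The calculation starts you off with a reaction energy in electronic energy between the separate, relaxed molecules of the two sides at B3LYP-D3(BJ)/def2-SVP in the gas phase that comes to 1.5 kcal/mol. Beside it stands a reaction energy in electronic energy between the separate, relaxed molecules of the two sides at B3LYP/def2-SVP//B3LYP-D3(BJ)/def2-SVP in the gas phase that comes to 0.3 kcal/mol. Next you meet a reaction energy in electronic energy between the separate, relaxed molecules of the two sides at M06-2X/6-31G(d)//B3LYP-D3(BJ)/def2-SVP in the gas phase that comes to 1.0 kcal/mol. Then there is a reaction energy in electronic energy between the separate, relaxed molecules of the two sides at PBE0-D3(BJ)/def2-TZVP//B3LYP-D3(BJ)/def2-SVP in the gas phase that comes to -0.1 kcal/mol. The series closes with a reaction energy in electronic energy between the separate, relaxed molecules of the two sides at ωB97X-D/def2-TZVP//B3LYP-D3(BJ)/def2-SVP in the gas phase that comes to 0.1 kcal/mol.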